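The question is how high the barrier of the step `COC(=O)[C:9]1=[CH:2][CH:1]=[CH:6]C1.c1coc([CH:4]=[O:8])n1>>COC(=O)[C@@:9]12C[C@@H:6]([CH:1]=[CH:2]1)[C@@H:4](c1ncco1)[O:8]2` lies, and what its transition state looks like.

The forecaster could see the structures, the bonds that change, the level and the medium, and it could see no number of the calculation. As drawn, from left to right, this step is a hetero-Diels-Alder reaction of a diene with a heterodienophile. Partner A is `COC(=O)[C:9]1=[CH:2][CH:1]=[CH:6]C1`, which bears C1, C2, C6 and C9, and partner B is `[O:8]=[CH:4]c1ncco1`, which bears C4 and O8. Partner A is a ring of five carbons with the double bonds C2-C9 and C6-C1. The ester group stands on C9, and the ring's methylene lies between C9 and C6. In partner B, C4 bears the oxazole ring and is double-bonded to O8. Two bonds form, C6-C4 and C9-O8. C1-C2 rises to a double bond, while C2-C9, C6-C1 and C4-O8 each drop to a single bond.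

From the structures one would expect the carbon-oxygen double bond of partner B to be strongly polarized, and the forecaster expected the two new bonds to form to very different extents. The forecaster reasoned that the oxazole ring would make C4 a strongly electrophilic end. The forecaster mistook C6 for the more nucleophilic end of partner A because of its distance from the ester group, though conjugation with the ester makes that far carbon the electrophilic end. The forecaster expected C6-C4 to have come a good way at the transition state, and it expected C9-O8 to be still quite long. The forecaster reasoned that the polarization would put the barrier beneath that of a simple alkene, and it judged that the absence of a catalyst would keep the barrier from being low. The forecaster concluded that the transition state would be central overall, with one bond well formed and the other only beginning.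

For the climb itself, unless the sentence names something else, read every energy as electronic energy at ωB97X-D/def2-TZVP on geometries from B3LYP-D3(BJ)/def2-SVP in the gas phase and every barrier as measured from the separated molecules. One set of structures, the saddle point and the minima on both sides as optimised at B3LYP-D3(BJ)/def2-SVP, gives a barrier in electronic energy above the separated molecules in the gas phase of 18.1 kcal/mol at B3LYP-D3(BJ)/def2-SVP, 17.6 kcal/mol at B3LYP-D3(BJ)/6-31G(d), 17.5 kcal/mol at PBE0-D3(BJ)/def2-TZVP, 21.3 kcal/mol at ωB97X-D/6-311+G(d,p) and 23.0 kcal/mol at ωB97X-D/def2-TZVP. The blind forecast of 22.0 kcal/mol for the barrier in electronic energy above the separated molecules at ωB97X-D/def2-TZVP//B3LYP-D3(BJ)/def2-SVP in the gas phase came out 1.0 kcal/mol too low, which counts as a hit.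

Over the whole step the calculation has a -2.6 kcal/mol reaction energy at ωB97X-D/def2-TZVP//B3LYP-D3(BJ)/def2-SVP in the gas phase, in electronic energy, between the separate, relaxed molecules of the two sides.

Next comes the medium. At B3LYP-D3(BJ)/def2-SVP, in electronic energy, the SMD (solvation model based on density) continuum model of toluene in place of the gas phase raises the barrier, counted from the separated molecules, by 1.1 kcal/mol. At B3LYP-D3(BJ)/def2-SVP, in electronic energy, the SMD (solvation model based on density) continuum model of acetonitrile in place of the gas phase moves the barrier, counted from the separated molecules, by 0.4 kcal/mol: the two values count as about the same.

Bringing the partners into their saddle-point shapes has its price: the electronic distortion energy of partner A at B3LYP-D3(BJ)/def2-SVP in the gas phase, 25.2 kcal/mol, is larger than that of partner B, 16.9 kcal/mol. Opposite that cost stands an electronic interaction energy of -24.1 kcal/mol between the two distorted partners at the transition state at B3LYP-D3(BJ)/def2-SVP in the gas phase.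

The frontier orbitals of the separate partners come next, and the gap from the HOMO of partner B to the LUMO of partner A at B3LYP-D3(BJ)/def2-SVP, 5.9 eV, is larger than the gap from the HOMO of partner A to the LUMO of partner B at B3LYP-D3(BJ)/def2-SVP, 4.1 eV. Turning to the electrons at the saddle point, bond orders are Wiberg bond orders in the IAO basis and charges are IAO charges, at B3LYP-D3(BJ)/def2-SVP. Partner A has given up 0.29 e of charge at the transition state, and partner B has taken up 0.29 e of charge at the transition state.

Now the geometry. The saddle point is endo, with the ester carbonyl group s-trans to the reacting double bond C2-C9, and its reacting atoms form a ring of six atoms. The optimised structure has C6-C4 measuring 1.93 Å at the transition state. The forecast of 2.05 Å for C6-C4 came out 0.12 Å too long, which counts as a hit. The bond from the ester-bearing carbon to oxygen appears in the same structure as C9-O8 measuring 2.02 Å. The forecast of 2.50 Å for C9-O8 came out 0.48 Å too long. At the close of the path the two new bonds stand as C6-C4 measuring 1.58 Å at the product end of the path and C9-O8 measuring 1.47 Å.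

Bond orders tell how far each change has gone. Within partner A the computed structure has C1-C2 with a bond order of 1.51 at the transition state, C6-C1 with a bond order of 1.28 and C2-C9 with a bond order of 1.33. In partner B the old carbonyl bond appears as C4-O8 with a bond order of 1.34. For the new bonds, the bond order of C6-C4 at the transition state, 0.53, is larger than that of C9-O8, 0.36. C6-C4 has covered 57% of the way to its product bond order at the transition state, and C9-O8 has covered 41% of the way to its product bond order. The two forming bonds have made 49% of their change in bond order on average, and the calculation assigns a synchronicity of 0.83 at the transition state. The path has a single stage.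

On the position along the path, the blind forecast that the transition state would be central holds: this is a central transition state.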